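How high is the barrier of the step below, and how far does that number differ from one level of theory to the next?

On the left of `O=[C:7]1[CH2:3]/[C:6](=C\c2ccncc2)[O:4]1>>O=[C:7]=[CH2:3].C(c1ccncc1)=[C:6]=[O:4]`, a four-membered ring holds C3, C6, O4 and C7. C7 carries the carbonyl oxygen and is bonded to the ring oxygen O4. C3 is a methylene group between C7 and C6. C6 is bonded to O4 and bears, outside the ring, a double bond to a carbon that carries the pyridine ring. On the right stand two ketenes: the unsubstituted one, built from C3 and C7, and the one with the pyridine ring, which holds C6 and O4. C3-C6 and C7-O4 break, on opposite sides of the ring. C3-C7 rises to a double bond, and so does O4-C6.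

As drawn, from left to right, this step is a [2+2] cycloreversion of a 4-alkylidene beta-lactone to two ketenes.

The saddle point and the minima on both sides were optimised at B3LYP-D3(BJ)/def2-SVP in the gas phase, and each further level here is a single point on those geometries. Energies are given in electronic energy at B3LYP-D3(BJ)/def2-SVP in the gas phase, unless something else is named, and a barrier is counted from the reactant at its lowest located minimum. What does the climb to the saddle point come to at the level of the geometry, and where do the two separate ketenes stand? The calculation finds a barrier in electronic energy above the reactant at its lowest located minimum at B3LYP-D3(BJ)/def2-SVP in the gas phase that comes to 47.5 kcal/mol. The whole step carries a reaction energy of 27.2 kcal/mol in electronic energy between the separate, relaxed molecules of the two sides at B3LYP-D3(BJ)/def2-SVP in the gas phase.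

What do the other levels give? Take the basis set next, with the functional kept. The saddle point now stands at a barrier in electronic energy above the reactant at its lowest located minimum at B3LYP-D3(BJ)/6-31G(d)//B3LYP-D3(BJ)/def2-SVP in the gas phase that comes to 47.8 kcal/mol. The two sides of the step are separated by a reaction energy of 29.5 kcal/mol in electronic energy between the separate, relaxed molecules of the two sides at B3LYP-D3(BJ)/6-31G(d)//B3LYP-D3(BJ)/def2-SVP in the gas phase. How far does this barrier lie from the one at the level of the geometry? In electronic energy in the gas phase, the change from B3LYP-D3(BJ)/def2-SVP to B3LYP-D3(BJ)/6-31G(d)//B3LYP-D3(BJ)/def2-SVP moves the barrier, counted from the reactant at its lowest located minimum, by 0.3 kcal/mol, which counts as about the same.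

A third level keeps that basis set and changes the functional. Here the step has a barrier in electronic energy above the reactant at its lowest located minimum at B3LYP/6-31G(d)//B3LYP-D3(BJ)/def2-SVP in the gas phase that comes to 49.1 kcal/mol. For the two ketenes, the computed value is a reaction energy of 25.8 kcal/mol in electronic energy between the separate, relaxed molecules of the two sides at B3LYP/6-31G(d)//B3LYP-D3(BJ)/def2-SVP in the gas phase. And the distance from the level of the geometry? In electronic energy in the gas phase, the change from B3LYP-D3(BJ)/def2-SVP to B3LYP/6-31G(d)//B3LYP-D3(BJ)/def2-SVP raises the barrier, counted from the reactant at its lowest located minimum, by 1.6 kcal/mol.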